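Which bonds change in the step `CCC/[C:2](=[C:10](\C)[CH-:9][N+:3]#[C:6]C)[CH3:7]>>CCC[C:2](/[C:10](C)=[CH:9]\[N:3]=[CH:6]\C)=[CH2:7]`, and what does the calculation give for it?

The bond to be made is H7-C6, and the bond to be broken is H7-C7. As drawn, from left to right, this step is a [1,6] shift of hydrogen from a methyl group, cis to the dipole on the far carbon of the vinyl group, to the nitrile carbon of a C-vinyl nitrile ylide, giving a 2-azatriene.

The reactant is one molecule, a nitrile ylide with a formal plus charge on N3 and a formal minus charge on C9. C6 is the nitrile carbon: it bears a methyl group and holds no hydrogen, and its bond to the nitrogen is drawn triple. H7 is bonded to C7, the carbon of a methyl group on C2. A propyl chain stands on C2 as well, and a methyl group stands on C10. Counted along the chain, C7, C2, C10, C9, N3 and C6 are six atoms, with C7 and C6 at its two ends.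

The product is again one molecule, the azatriene, and it is drawn with no formal charge on any atom. The former H7 is bonded to C6 there, and the bond from C6 to the nitrogen is drawn double. C7 is a methylene end. C7-C2 rises to a double bond. C2-C10 drops to a single bond. C10-C9 rises to a double bond.

Geometries, harmonic frequencies and energies are all computed at B3LYP-D3(BJ)/def2-SVP in the gas phase; throughout this class one molecule becomes another; each reaction energy is the difference between the reactant and the product, each at its lowest located minimum: what the product side has, less what the reactant side has; for the free energies every species is an ideal gas at 1 atm and 298.15 K; the entropy term is minus the temperature times the change of entropy, product side less reactant side, a plus sign for entropy lost. This step's reaction energy is -23.3 kcal/mol in electronic energy and -20.8 kcal/mol in free energy: a correction of +2.5 kcal/mol. The entropy term, taken alone, is +2.0 kcal/mol: the number of molecules does not change, so translation stays and most of rotation too; beside the entropy term stands +0.5 kcal/mol of zero-point energy and thermal enthalpy. Whatever the class, over 17,607 computed steps in which one molecule becomes another, the largest with 26 non-hydrogen atoms, the correction has a median of +0.1 kcal/mol, and four in five lie between -1.6 kcal/mol and +3.1 kcal/mol; without a class to go by, the rule by the count of molecules gives the estimate: the electronic reaction energy itself, with a margin of 3.0 kcal/mol. The 166 steps counted for this class have their median correction at +2.2 kcal/mol, and four in five of the corrections lie between +1.3 kcal/mol and +3.2 kcal/mol; this step's own correction lies inside that range. On a further step of the class the estimate of the reaction energy in free energy is its electronic reaction energy plus 2.2 kcal/mol, with a margin of 1.0 kcal/mol, and at least four in five of the counted corrections lie that near the median; it is the correction's spread that the margin measures: how accurate the reaction energy is at this level is another matter. Here the rule by the count of molecules leaves -23.3 kcal/mol as it stands, and the calculation gives -20.8 kcal/mol: a gap of 2.5 kcal/mol, inside that rule's margin of 3.0 kcal/mol. The class's rule on this step: -23.3 kcal/mol plus 2.2 kcal/mol gives -21.1 kcal/mol, which lies 0.3 kcal/mol from the computed -20.8 kcal/mol, inside the class's margin of 1.0 kcal/mol; here the class's rule comes nearer.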